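Let us start with the bookkeeping of bonds, and you can follow it on the labelled reaction `[H]/N=C\C(N)(O)[CH:7]([OH:2])[NH2:1]>>[H]/N=C\C(N)(O)[C-:7]=[NH2+:1].[OH2:2]`. C7-H7 breaks. C7-O2 breaks. O2-H7 forms. The starting molecule `[H]/N=C\C(N)(O)[CH:7]([OH:2])[NH2:1]` carries on C7 a hydrogen H7, a hydroxyl group with O2 and an amino group with N1, and C7 is also joined to the neighbouring carbon that bears its own amino and hydroxyl groups next to the imine end.

What leaves? Water, `[OH2:2]`, built from O2 with the hydrogen it already held and from the former H7. Both pieces of that water come off the same carbon, C7. What stays behind? The fragment `[H]/N=C\C(N)(O)[C-:7]=[NH2+:1]`, in which C7 is drawn with a negative formal charge and N1 with a positive one. C7-N1 rises to a double bond in the drawing.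

Which atoms close a ring at the saddle point? C7, O2 and H7, three atoms, with H7 passing from C7 to O2 while O2 departs. The bond C7-N1 lies outside that ring.

Now you need an energy, and an energy always belongs to some level of theory. Here is the convention for everything that follows: barriers are counted from the minimum at the reactant end of the path; unless something else is named they are given in electronic energy, in the gas phase, at B3LYP-D3(BJ)/def2-SVP. The saddle point and the minima on both sides of it were optimised at that level, and each other level was then applied to those structures as they stand.

So the open questions are these. How high is the barrier for pulling water off one carbon? How far does that number differ when you ask another level? And what does the dispersion term contribute?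

Take the dispersion term to begin with: at B3LYP-D3(BJ)/def2-SVP, in electronic energy, the D3(BJ) dispersion term moves the barrier, counted from the minimum at the reactant end of the path, by 0.3 kcal/mol, which counts as about the same.

Next, change both the method and the basis set. For this saddle point, in electronic energy in the gas phase, the change from B3LYP-D3(BJ)/def2-SVP to M06-2X/def2-TZVP//B3LYP-D3(BJ)/def2-SVP raises the barrier, counted from the minimum at the reactant end of the path, by 8.2 kcal/mol.

And the remaining level? There, in electronic energy in the gas phase, the change from B3LYP-D3(BJ)/def2-SVP to ωB97M-V/def2-TZVP//B3LYP-D3(BJ)/def2-SVP raises the barrier, counted from the minimum at the reactant end of the path, by 4.7 kcal/mol.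

With the shifts in your notes, write the barriers themselves beside them, in the same order of levels: with the saddle point and the minima on both sides kept as optimised at B3LYP-D3(BJ)/def2-SVP, the barrier in electronic energy above the minimum at the reactant end of the path in the gas phase comes to 56.4 kcal/mol at B3LYP-D3(BJ)/def2-SVP, 56.1 kcal/mol at B3LYP/def2-SVP, 64.6 kcal/mol at M06-2X/def2-TZVP and 61.0 kcal/mol at ωB97M-V/def2-TZVP.

One thing is still missing, namely the energy of the product side, where water sits next to the charged fragment. The geometry's own level yields a 41.4 kcal/mol reaction energy in electronic energy between the minima at the two ends of the path at B3LYP-D3(BJ)/def2-SVP in the gas phase. With the dispersion term left out you get a 40.6 kcal/mol reaction energy in electronic energy between the minima at the two ends of the path at B3LYP/def2-SVP//B3LYP-D3(BJ)/def2-SVP in the gas phase. The next level in our order returns a 43.0 kcal/mol reaction energy in electronic energy between the minima at the two ends of the path at M06-2X/def2-TZVP//B3LYP-D3(BJ)/def2-SVP in the gas phase. Finally, note down a 40.8 kcal/mol reaction energy in electronic energy between the minima at the two ends of the path at ωB97M-V/def2-TZVP//B3LYP-D3(BJ)/def2-SVP in the gas phase.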